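`N[CH:7]=[O:8].C/[CH:3]=[CH:5]\[CH3:6]`

Let us draw the ring on the board before anything else. Six atoms carry the whole event: C7, O8, H6, C6, C5 and C3, closed back onto C7. Two of them belong to the formamide, `N[CH:7]=[O:8]`, and four to the butene, `C/[CH:3]=[CH:5]\[CH3:6]`. The product we are heading for is `C[CH:3]([CH:7](N)[OH:8])[CH:5]=[CH2:6]`.

Now we go round the ring bond by bond. C7-C3 forms and joins the two molecules. O8-H6 forms, which turns the carbonyl oxygen into a hydroxyl group. C6-H6 breaks, so the methyl end of the butene gives up one hydrogen. In the drawings, C3-C5 drops to a single bond, C5-C6 rises to a double bond, and C7-O8 drops to a single bond. Six changes, then, on six atoms.

What do we want to know? Where do the atoms stand at the start of the stretch in which these bonds change, and what is the energy there? Where on that stretch does the transition state lie? How high is it? And does the path show one stage or several?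

We need two conventions on the board. For the energies, energies are given in electronic energy at B3LYP-D3(BJ)/def2-SVP in the gas phase, unless something else is named, and a barrier is counted from the complex of the two partners. For the bonds, by bond order is meant the Wiberg bond order in the IAO basis.

We start at the reactant end and look at the two gaps that have to close, carbon to carbon and oxygen to hydrogen, and at the bond that still holds H6. The calculation gives this starting position: 2% into the stretch of the path in which the bonds change, the electronic energy at B3LYP-D3(BJ)/def2-SVP in the gas phase stands at 11.6 kcal/mol above the complex of the two partners; C7-C3 is 2.53 Å long (bond order 0.04), O8-H6 is 1.89 Å long (0.04), C6-H6 is 1.10 Å long (0.89).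

Next we ask for the top of the path. According to the calculation, the transition state lies at 47% of the stretch of the path in which the bonds change. On the character of that point, judged by how far the bond changes have come, the transition state is central. Its height comes out of the calculation as a barrier of 41.2 kcal/mol in electronic energy above the complex of the two partners at B3LYP-D3(BJ)/def2-SVP in the gas phase. On the same geometries, a second calculation gives a barrier of 45.7 kcal/mol in electronic energy above the complex of the two partners at ωB97M-V/def2-TZVP//B3LYP-D3(BJ)/def2-SVP in the gas phase.

For the three bonds made and broken we can ask where each one passes its midpoint. For the carbon-carbon bond the calculation finds that C7-C3 is half changed at 52% of the stretch of the path in which the bonds change. For the two bonds to the moving hydrogen it finds that O8-H6 is half changed at 45% of that stretch, and that C6-H6 is half changed at 43% of that stretch.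

As for the shape of the whole profile, the path runs in one stage.

Now we walk on toward the product side and look at the same three distances again: where is H6 now, and how close have C7 and C3 come? In the calculation, 75% into the stretch of the path in which the bonds change, the electronic energy at B3LYP-D3(BJ)/def2-SVP in the gas phase stands at 30.7 kcal/mol above the complex of the two partners; C7-C3 is 1.90 Å long (bond order 0.72), O8-H6 is 1.00 Å long (0.76), C6-H6 is 1.81 Å long (0.09).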